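`C[N:9](C)[CH2:1]/[N:2]=[CH:4]\O`

Look at what sits on the reacting atoms, as drawn. C1 is a methylene carbon bonded to N9, the nitrogen of a dimethylamino group, and to N2. N2 is doubly bonded to C4, and C4 carries a hydroxyl group and one hydrogen. Here is the step: `C[N:9](C)[CH2:1]/[N:2]=[CH:4]\O>>C[N:9](C)[C@H:4](O)[N:2]=[CH2:1]`. Compare the two sides and you can read off what must change. N9-C4 forms and C1-N9 breaks. C4-N2 drops to a single bond, and C1-N2 rises to a double bond. The dimethylamino group moves from C1 to C4, with N2 between them. The reacting atoms form a ring of four atoms at the transition state.

Take the height of the barrier. The forecaster argued that the bridging angles at nitrogen would be poor. It reasoned that the migrating group could not keep good overlap with both C1 and C4 at once. The forecaster expected a barrier above that of an ordinary addition. It thought the lone pairs on N9 and N2 would spare the shift the worst case.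

Now the place of the transition state. The forecaster reasoned that the reactant would enjoy conjugation of the hydroxyl oxygen and N2 with the double bond at C4. It expected the product to be less stable and the step to be uphill. It concluded that the transition state should resemble the product and lie late.

Then the bonds. The forecaster argued that attack by the lone pair of N9 would drive the process. It reasoned that N9-C4 formation should run ahead of C1-N9 cleavage. Both changes were expected to fall within one concerted stage over one barrier.

Now for the numbers. For all that comes, energies are given in electronic energy at B3LYP-D3(BJ)/def2-SVP in the gas phase, unless something else is named, and a barrier is counted from the minimum at the reactant end of the path. Also, by bond order is meant the Wiberg bond order in the IAO basis, by charge the IAO charge.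

Walk along the path now, and keep your eye on N9-C4 and C1-N9. At 3% of the stretch of the path in which the bonds change the electronic energy at B3LYP-D3(BJ)/def2-SVP in the gas phase is 35.2 kcal/mol above the minimum at the reactant end of the path, with N9-C4 at 2.24 Å (bond order 0.09), C1-N9 at 1.50 Å (0.96).

Where does the transition state lie? The transition state comes at 61% of the stretch of the path in which the bonds change. There, look at N9-C4 and C1-N9 again. At 61% of the stretch of the path in which the bonds change the electronic energy at B3LYP-D3(BJ)/def2-SVP in the gas phase is 58.9 kcal/mol above the minimum at the reactant end of the path, with N9-C4 at 1.64 Å (bond order 0.77), C1-N9 at 1.80 Å (0.61). The blind forecast that the transition state would be late does not hold: judged by how far the bond changes have come, the transition state is central.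

How high is the climb? The climb comes out as a barrier in electronic energy above the minimum at the reactant end of the path at B3LYP-D3(BJ)/def2-SVP in the gas phase that comes to 58.9 kcal/mol. Beside it stands a barrier in electronic energy above the minimum at the reactant end of the path at ωB97M-V/def2-TZVP//B3LYP-D3(BJ)/def2-SVP in the gas phase that comes to 57.6 kcal/mol. On the height, the blind forecast of 39.0 kcal/mol for the barrier in electronic energy above the minimum at the reactant end of the path at B3LYP-D3(BJ)/def2-SVP in the gas phase came out 19.9 kcal/mol too low.

Do N9-C4 and C1-N9 change together or one after the other? N9-C4 reaches half of its change at 33% of the stretch of the path in which the bonds change, while C1-N9 reaches half of its change at 66% of that stretch. The blind forecast that N9-C4 would change before C1-N9 along the path holds: along the path C1-N9 lags behind N9-C4. As for the profile as a whole, the forecast that the path would run in one stage holds: along the path the bonds change in one stage.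

Return to N9-C4 and C1-N9 once again. At 99% of the stretch of the path in which the bonds change the electronic energy at B3LYP-D3(BJ)/def2-SVP in the gas phase is 33.6 kcal/mol above the minimum at the reactant end of the path, with N9-C4 at 1.50 Å (bond order 0.93), C1-N9 at 2.30 Å (0.06).

The point at 99% of that stretch is not the path's end: its energy stands 26.1 kcal/mol above the minimum at the product end of the path. The calculation gives a reaction energy of 7.5 kcal/mol in electronic energy between the minima at the two ends of the path at B3LYP-D3(BJ)/def2-SVP in the gas phase.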